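Consider the rearrangement `C[C:4]1=[N:8]N[C:5](=O)[NH:3]C1>>C[C:4]1([N:8]2N[C:5]2=O)C[NH:3]1`. The convention for energies is this: counted from the minimum at the reactant end of the path, in electronic energy, in the gas phase, at B3LYP-D3(BJ)/def2-SVP: so every barrier here is meant unless something else is named. What is the barrier of this step, and where on the path does its transition state lie?

Which bonds change? In the six-membered ring of `C[C:4]1=[N:8]N[C:5](=O)[NH:3]C1`, N3 is bonded to the carbonyl carbon C5, and C4 is doubly bonded to N8. N3-C5 breaks, N3-C4 forms and C5-N8 forms, while C4-N8 drops to a single bond. The product `C[C:4]1([N:8]2N[C:5]2=O)C[NH:3]1` holds two three-membered rings joined through C4-N8.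

What kind of transition state? The reacting atoms N3, C4, N8 and C5 form a ring of four.

What would one expect from the structures alone? The forecaster reasoned that N3 should bridge its old and new carbon partners roughly midway, with the old bond stretched but still present and the new bond at a slightly greater distance. It also reasoned that the small rings of the product and the lost conjugation of the N3 lone pair with the carbonyl group should push the barrier beyond ordinary pericyclic values.

Where does N3 sit at this level? The saddle point shows lengths of 1.52 Å for N3-C4 and 1.75 Å for C5-N8 and 1.71 Å for N3-C5 at the transition state. On the new bond, the forecast of 2.05 Å for N3-C4 came out 0.53 Å too long. On the old bond, the forecast of 1.95 Å for N3-C5 came out 0.24 Å too long.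

What does the climb cost? This level of theory gives a barrier of 107.8 kcal/mol. On that energy, the forecast of 66.0 kcal/mol for the barrier came out 41.8 kcal/mol too low.

Answer: a barrier of 107.8 kcal/mol at B3LYP-D3(BJ)/def2-SVP; a central transition state. B3LYP-D3(BJ)/def2-SVP puts this step's barrier too high: on the same geometries ωB97M-V/def2-TZVP gives 99.8 kcal/mol.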